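`C[CH2:8][OH:1].CC/[CH:3]=[N:7]/C`

Notes to self on one step. C8 carries a methyl group, O1 and H8, and O1 carries H1, so H1 and H8 sit on neighbouring atoms. In the other partner, C3 and N7 are the two ends of a double bond; C3 carries an ethyl group and N7 carries a methyl group. As drawn: `C[CH2:8][OH:1].CC/[CH:3]=[N:7]/C>>C[CH:8]=[O:1].CC[CH2:3][NH:7]C`. As drawn, from left to right, this step is an uncatalysed transfer of two hydrogens from an alcohol to an imine. On the right, C8 and O1 make up a carbonyl group, C3 carries the former H8, and N7 keeps its methyl group and carries the former H1. H8-C3 and H1-N7 form, H8-C8 and O1-H1 break. C3-N7 drops to a single bond and C8-O1 rises to a double bond.

The forecaster thought the cyclic transition state alone would carry the whole burden with no catalyst to organise it. The forecaster reasoned that H1 should move cheaply between the two heteroatoms with the lone pair on N7 ready to accept it. One would then expect H1 to head for N7 before H8 makes much progress from C8 to C3. The forecaster argued that the shift of H8 would be the heavier part of the work. The forecaster pictured one transition state reached in two stages: first H1 moving toward N7, then H8 following. It reasoned that trading alcohol and imine for aldehyde and amine should be close to thermoneutral, so the transition state should be central with both hydrogens partly transferred.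

Conventions for these notes: here the level is B3LYP-D3(BJ)/def2-SVP in the gas phase, energies are told in electronic energy and a barrier is measured from the complex of the two partners, save where something else is named. Also, by bond order is meant the Wiberg bond order in the IAO basis, by charge the IAO charge.

The four bonds to watch are H8-C3, H1-N7, H8-C8 and O1-H1. 7% of the way along the stretch of the path in which the bonds change, the electronic energy at B3LYP-D3(BJ)/def2-SVP in the gas phase lies 16.8 kcal/mol above the complex of the two partners; H8-C3 measures 1.86 Å (bond order 0.06), H1-N7 measures 1.59 Å (0.16), H8-C8 measures 1.11 Å (0.88), O1-H1 measures 0.99 Å (0.71).

Where does the transition state lie? The transition state comes at 46% of the stretch of the path in which the bonds change. The blind forecast that the transition state would be central holds: judged by how far the bond changes have come at the transition state, 50% on average (under 40% early, over 60% late), the transition state is central; the per cent of the stretch says where it lies on the way, which is another measure.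

How do the bonds compare at that point? At the transition state, H1-N7 is further along than H8-C8, and at the transition state, H8-C8 and H8-C3 are about equally far along.

How high is the transition state? The calculation finds a 37.3 kcal/mol barrier at ωB97M-V/def2-TZVP//B3LYP-D3(BJ)/def2-SVP in the gas phase, in electronic energy, above the complex of the two partners, next to a 32.1 kcal/mol barrier at B3LYP-D3(BJ)/def2-SVP in the gas phase, in electronic energy, above the complex of the two partners. The blind forecast of 38.0 kcal/mol for the barrier in electronic energy above the complex of the two partners at B3LYP-D3(BJ)/def2-SVP in the gas phase proved 5.9 kcal/mol too high.

Do the bonds change together or one after the other? H1-N7 is half changed at 39% of the stretch of the path in which the bonds change, and O1-H1 is half changed at 39% of that stretch. For the pair around H8, H8-C8 is half changed at 52% of that stretch, and H8-C3 is half changed at 53% of that stretch. The blind forecast that H1-N7 would change before H8-C8 along the path has the numbers leaning in its favour: they put H1-N7 ahead, though not by enough on every measure for a firm call. The forecast that the path would run in two stages does not hold: the path has a single stage.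

Back to the same four bonds, H8-C3 and H1-N7 beside H8-C8 and O1-H1, just past the saddle point. 48% of the way along the stretch of the path in which the bonds change, the electronic energy at B3LYP-D3(BJ)/def2-SVP in the gas phase lies 31.9 kcal/mol above the complex of the two partners; H8-C3 measures 1.51 Å (bond order 0.36), H1-N7 measures 1.11 Å (0.64), H8-C8 measures 1.30 Å (0.55), O1-H1 measures 1.41 Å (0.25). At 48% of that stretch the path is not yet at its end: the energy there lies 30.2 kcal/mol above the minimum at the product end of the path. Last comes a 1.7 kcal/mol reaction energy at B3LYP-D3(BJ)/def2-SVP in the gas phase, in electronic energy, between the minima at the two ends of the path.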